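`CS[C:1](=[S:6])[O:2][CH2:3]/[CH:4]=[CH:8]/c1ccc(Br)cc1`

S6-C8 has to be made and O2-C3 has to be broken in the reaction `CS[C:1](=[S:6])[O:2][CH2:3]/[CH:4]=[CH:8]/c1ccc(Br)cc1>>CS[C:1]([S:6][C@H:8](c1ccc(Br)cc1)[CH:4]=[CH2:3])=[O:2]`. As drawn, from left to right, this step is a [3,3] rearrangement of an O-allylic thiono compound to the S-allylic thiolo compound, drawn as one step. The reactant is a xanthate ester. Its central carbon, C1, carries three groups: a methylsulfanyl group, the doubly bonded sulfur S6 and the oxygen O2. O2 is joined to the methylene carbon C3, and C3 is bonded to C4. C4 and C8 share a double bond, drawn trans. C8 holds one hydrogen and a para-bromophenyl group. S6, C1, O2, C3, C4 and C8 make up an open chain of six atoms in the reactant, with S6 and C8 at its two ends. The product is a dithiocarbonate, with C1 bonded to two sulfur atoms and to oxygen. One of those sulfur atoms, S6, now links C1 to C8. C8 is a stereocentre in the product, drawn with one configuration, and its four partners are hydrogen, the para-bromophenyl group, S6 and C4. O2 is a carbonyl oxygen on the product side: C1-O2 rises to a double bond, and S6-C1 drops to a single bond. In the three-carbon part of the molecule, C4-C8 drops to a single bond and C3-C4 rises to a double bond. C3 is a terminal methylene carbon in the product, and the vinyl group that it forms with C4 hangs from C8. The two levels differ in how the energy is computed, not in the structures: the geometries are those of B3LYP-D3(BJ)/def2-SVP; reaction energies are differences between the reactant and the product, each at its lowest located minimum; all energies are electronic energies in the gas phase. From B3LYP-D3(BJ)/def2-SVP to B3LYP-D3(BJ)/def2-TZVP this step's reaction energy goes from -6.7 kcal/mol to -8.9 kcal/mol; the shift is -2.2 kcal/mol. Over 367 counted steps of this class, the median shift is -2.3 kcal/mol, with eight of ten between -2.7 kcal/mol and -1.8 kcal/mol; this step, not one of those counted, lies inside that span. On a further step of the class, take 2.3 kcal/mol off the value at B3LYP-D3(BJ)/def2-SVP, and the result estimates that step's reaction energy at B3LYP-D3(BJ)/def2-TZVP, give or take 0.5 kcal/mol, that span's farthest reach from its median; what the margin covers is the shift's spread among the counted steps, not the error of either level. Applied to this step, the rule turns -6.7 kcal/mol into -9.0 kcal/mol (less 2.3 kcal/mol), against -8.9 kcal/mol at B3LYP-D3(BJ)/def2-TZVP; the two values lie 0.1 kcal/mol apart, inside the margin; if the 2.3 kcal/mol is left out, the gap comes to 2.2 kcal/mol.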